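How high is the barrier for this molecule? I turn to the drawing.

`[CH3:2][c:4]1[c:5]([cH:7]c(cc1)C)-[c:3]1[c:8](-[c:1]2[cH:9]cco2)sc([n:6]1)NC(=O)c1ccc(S(=O)(=O)N2CCCCC2)cc1`

Energies and structures come from a neural network potential, OrbMol v2. I start with the atoms. A benzene ring carrying two methyl groups joins a thiazole through C5-C3. One methyl sits on the ring carbon next to C7. In the thiazole, C3 is bonded to N6 and C8, and a sulfur links C8 to the carbon between sulfur and N6. That carbon carries an amide nitrogen, which leads through a carbonyl to a second benzene ring. That ring ends in a sulfonyl group on a piperidine nitrogen. A furan hangs on C8 through C8-C1. No bond forms or breaks, and start and end look alike on paper.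

What happens here is the passage of two joined aromatic rings through one plane. Of the four atoms beside the axis, C7 bears a hydrogen, C4 bears a methyl group, N6 is bare and C8 bears an aryl ring.

The drawing leaves me with questions. Which atoms meet as the rings line up? How tight does each passage get? Does the furan stay still? How far does the turn go? Does C5-C3 stretch on the way? Does the angle at C5 give?

In the flat form C4 lines up with N6, and C7 with C8. Where C4 passes N6, H2···N6 closes to 2.54 Å in the transition structure. Where C7 passes C8, the nearest approach is H7···C1 at 2.23 Å. The group joined through C8-C1 turns as well. At the transition state the twist of one ring against the other comes to 2°; it is about 70° in the first minimum and about 55° in the second minimum.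

The potential was built to copy ωB97M-V in def2-TZVPD. I keep reading the geometry. At the transition state the torsion angle C4-C5-C3-C8 comes to -178°. In the first minimum C5-C3 is 1.48 Å, at the saddle point 1.49 Å, in the second minimum 1.48 Å. At the saddle point the angle C7-C5-C3 comes to 119°; it is 119° in the first minimum and 118° in the second minimum.

The scale is gas-phase electronic energy, from the first minimum. The path climbs to a saddle point 6.6 kcal/mol above the start.

The path started from one starting conformer. From the far side I read a barrier of 5.4 kcal/mol for the way back. The step ends 1.2 kcal/mol above its start.

The passage with C4 facing C8 was not computed.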